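`C/[C:2](N)=[CH:6]/[C:1](O)=[CH:8]\C`

A: Start with the ring of atoms in which the bonds change: C2, C6, C1 and C8, four carbons that form a ring at the saddle point. The open chain is `C/[C:2](N)=[CH:6]/[C:1](O)=[CH:8]\C`. C2 carries a methyl and an amino group, C1 carries the hydroxyl group, and C8 carries a methyl group and a hydrogen.

B: And the product?

A: `C[C@:2]1(N)[CH:6]=[C:1](O)[C@@H:8]1C`. The two chain ends join, so C2-C8 forms. C2-C6 drops to a single bond, C1-C8 drops to a single bond, and C1-C6 rises to a double bond. One new bond, three bonds that shift, all in the same step.

B: Where do the structures come from?

A: The saddle point and the minima on both sides were optimised at B3LYP-D3(BJ)/def2-SVP in the gas phase. The other two levels are single points on those structures.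

B: Then the open questions are plain. How high is the climb into that four-atom ring? How much does the number move when the level changes? Which way does each change go?

A: The convention comes before any energy: unless something else is named, an energy here is an electronic energy at B3LYP-D3(BJ)/def2-SVP in the gas phase, and a barrier is counted from the minimum at the reactant end of the path.

B: Shifts before absolute values, please. Begin with the level whose name differs only by the dispersion term.

A: For that one the calculation gives a clear statement: in electronic energy in the gas phase, the change from B3LYP-D3(BJ)/def2-SVP to B3LYP/def2-SVP//B3LYP-D3(BJ)/def2-SVP moves the barrier, counted from the minimum at the reactant end of the path, by 1.0 kcal/mol, which counts as about the same.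

B: Now the level that differs in both parts of its name.

A: There the calculation says that in electronic energy in the gas phase, the change from B3LYP-D3(BJ)/def2-SVP to M06-2X/def2-TZVP//B3LYP-D3(BJ)/def2-SVP raises the barrier, counted from the minimum at the reactant end of the path, by 4.3 kcal/mol.

B: Good. Now the heights themselves, in the same order of levels.

A: For this ring closure the calculation finds that, keeping the structures of the saddle point and of the minima on both sides as B3LYP-D3(BJ)/def2-SVP gave them, the barrier in electronic energy above the minimum at the reactant end of the path in the gas phase is 49.6 kcal/mol at B3LYP-D3(BJ)/def2-SVP, 50.6 kcal/mol at B3LYP/def2-SVP and 53.9 kcal/mol at M06-2X/def2-TZVP.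

B: And the far end of the path, the four-membered product against the open chain?

A: The calculation gives a 16.2 kcal/mol reaction energy in electronic energy between the minima at the two ends of the path at B3LYP-D3(BJ)/def2-SVP in the gas phase.

B: The next level?

A: That single point yields a 16.7 kcal/mol reaction energy in electronic energy between the minima at the two ends of the path at B3LYP/def2-SVP//B3LYP-D3(BJ)/def2-SVP in the gas phase.

B: And the third?

A: The calculation gives a 14.5 kcal/mol reaction energy in electronic energy between the minima at the two ends of the path at M06-2X/def2-TZVP//B3LYP-D3(BJ)/def2-SVP in the gas phase.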